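The bonds to be made and broken are read from the drawn reaction, `C[C:8](=[O:2])[N-:4][N+:6]#[C:5]c1cccc(C#N)c1>>C[c:8]1[o:2][c:5](-c2cccc(C#N)c2)[n:6][n:4]1`. C5-O2 forms, joining the acyl oxygen O2 to C5, the carbon that bears the aryl ring, and no bond between two atoms is lost. C8-O2, drawn double on the left, drops to a single bond. N4-C8, drawn single on the left, gains double-bond character. C5-N6 is drawn triple on the left and double in the ring on the right. The left side carries formal charges, minus on N4 and plus on N6, and the right side carries none. The ring on the right has five atoms, with a methyl group on one carbon and an aryl group with a cyano substituent on the other.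

The step drawn here, read from left to right, is a ring closure of an N-acyl nitrile imine to a 1,3,4-oxadiazole.

How high is the saddle point of this step, and how does that height change with what is counted as energy? And what becomes of it when the same structures are taken to another level of theory?

Energies are given in electronic energy at ωB97M-V/def2-TZVP//B3LYP-D3(BJ)/def2-SVP in the gas phase, unless something else is named, and a barrier is counted from the reactant at its lowest located minimum. This step has a barrier of 4.1 kcal/mol in electronic energy above the reactant at its lowest located minimum at ωB97M-V/def2-TZVP//B3LYP-D3(BJ)/def2-SVP in the gas phase. That bare electronic energy is the starting point, and the other kinds of energy are now placed beside it, one at a time.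

First comes a barrier of 3.8 kcal/mol in electronic energy with zero-point energy above the reactant at its lowest located minimum at ωB97M-V/def2-TZVP//B3LYP-D3(BJ)/def2-SVP in the gas phase. Alongside that, going from electronic energy to electronic energy with zero-point energy at B3LYP-D3(BJ)/def2-SVP in the gas phase moves the barrier, counted from the reactant at its lowest located minimum, by 0.3 kcal/mol, which counts as about the same.

The enthalpy of activation is the enthalpy difference between the saddle point and the reactant, which is the electronic energy difference with the zero-point and thermal contributions included.

Next comes a barrier of 3.2 kcal/mol in enthalpy above the reactant at its lowest located minimum at ωB97M-V/def2-TZVP//B3LYP-D3(BJ)/def2-SVP in the gas phase. For the same step, going from electronic energy to enthalpy at B3LYP-D3(BJ)/def2-SVP in the gas phase moves the barrier, counted from the reactant at its lowest located minimum, by 0.9 kcal/mol, which counts as about the same.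

The free energy is the next kind to place, and the step has a barrier of 5.2 kcal/mol in free energy (harmonic, 1 atm) above the reactant at its lowest located minimum at ωB97M-V/def2-TZVP//B3LYP-D3(BJ)/def2-SVP in the gas phase. Here, going from electronic energy to free energy (harmonic, 1 atm) at B3LYP-D3(BJ)/def2-SVP in the gas phase raises the barrier, counted from the reactant at its lowest located minimum, by 1.1 kcal/mol.

A different treatment of the low modes leads to a barrier of 4.7 kcal/mol in free energy (low modes after Grimme, 1 atm) above the reactant at its lowest located minimum at ωB97M-V/def2-TZVP//B3LYP-D3(BJ)/def2-SVP in the gas phase. Correspondingly, going from electronic energy to free energy (low modes after Grimme, 1 atm) at B3LYP-D3(BJ)/def2-SVP in the gas phase moves the barrier, counted from the reactant at its lowest located minimum, by 0.6 kcal/mol, which counts as about the same.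

The standard state remains. The step then has a barrier of 5.2 kcal/mol in free energy (harmonic, 1 M) above the reactant at its lowest located minimum at ωB97M-V/def2-TZVP//B3LYP-D3(BJ)/def2-SVP in the gas phase, and with the low modes treated as in the previous case it has a barrier of 4.7 kcal/mol in free energy (low modes after Grimme, 1 M) above the reactant at its lowest located minimum at ωB97M-V/def2-TZVP//B3LYP-D3(BJ)/def2-SVP in the gas phase. For the first of these, going from electronic energy to free energy (harmonic, 1 M) at B3LYP-D3(BJ)/def2-SVP in the gas phase raises the barrier, counted from the reactant at its lowest located minimum, by 1.1 kcal/mol. For the second, going from electronic energy to free energy (low modes after Grimme, 1 M) at B3LYP-D3(BJ)/def2-SVP in the gas phase moves the barrier, counted from the reactant at its lowest located minimum, by 0.6 kcal/mol, which counts as about the same.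

Now the kind of energy stays electronic and the level of theory is what varies. Keeping the structures of the saddle point and of the minima on both sides as B3LYP-D3(BJ)/def2-SVP gave them, the barrier in electronic energy above the reactant at its lowest located minimum in the gas phase is 5.7 kcal/mol at B3LYP-D3(BJ)/def2-SVP, 6.8 kcal/mol at M06-2X/6-311+G(d,p), 6.0 kcal/mol at PBE0-D3(BJ)/def2-SVP, 6.1 kcal/mol at ωB97X-D/def2-SVP and 4.1 kcal/mol at ωB97M-V/def2-TZVP.

Each level can also be taken singly. In one such comparison, set against B3LYP-D3(BJ)/def2-SVP, M06-2X/6-311+G(d,p)//B3LYP-D3(BJ)/def2-SVP raises the barrier, counted from the reactant at its lowest located minimum, by 1.1 kcal/mol, both in electronic energy in the gas phase. In the next, set against B3LYP-D3(BJ)/def2-SVP, PBE0-D3(BJ)/def2-SVP//B3LYP-D3(BJ)/def2-SVP moves the barrier, counted from the reactant at its lowest located minimum, by 0.3 kcal/mol, which counts as about the same, both in electronic energy in the gas phase. In the third, set against B3LYP-D3(BJ)/def2-SVP, ωB97X-D/def2-SVP//B3LYP-D3(BJ)/def2-SVP moves the barrier, counted from the reactant at its lowest located minimum, by 0.4 kcal/mol, which counts as about the same, both in electronic energy in the gas phase.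

What remains is where the step leads, from the charged open chain to the uncharged ring. The step has a reaction energy in electronic energy between the minima at the two ends of the path at B3LYP-D3(BJ)/def2-SVP in the gas phase that comes to -34.7 kcal/mol. The same step has a reaction energy in electronic energy between the minima at the two ends of the path at ωB97M-V/def2-TZVP//B3LYP-D3(BJ)/def2-SVP in the gas phase that comes to -43.9 kcal/mol.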